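Let us start at the board with what is drawn: `[CH2:9]=[S+:1][O-:5].C/[CH:2]=[CH:3]\c1ccncc1>>C[C@@H:2]1[O:5][S:1][CH2:9][C@@H:3]1c1ccncc1`. C2 carries a methyl group and C3 carries the pyridyl ring. On the other partner, C9 is a methylene end double-bonded to S1, and S1 carries O5. The step drawn here, read from left to right, is a 1,3-dipolar cycloaddition of a sulfine (a thiocarbonyl oxide) to an alkene. We draw C9-C3 as a new bond and O5-C2 as a new bond. C3-C2 drops to a single bond and C9-S1 drops to a single bond. The ring that closes holds five atoms: C2, O5, S1, C9 and C3.

The forecaster reasoned that the sulfine would be a high-energy species with a weak carbon-sulfur pi bond. It expected the aryl group to stabilise the transition state. The forecaster thought the methyl group would add only a mild cost. The forecaster judged that these terms should set the barrier. For the reaction energy, the forecaster reasoned that two pi bonds would be traded for two sigma bonds. It expected the conjugation of the alkene with the pyridyl ring to be lost. The forecaster concluded that the reaction should run downhill.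

We need one convention on the board: the level is ωB97M-V/def2-TZVP//B3LYP-D3(BJ)/def2-SVP in the gas phase and the energies are given in electronic energy, unless something else is named; a barrier is counted from the separated molecules. The calculation finds a 19.6 kcal/mol barrier in electronic energy above the separated molecules at ωB97M-V/def2-TZVP//B3LYP-D3(BJ)/def2-SVP in the gas phase. The blind forecast of 16.0 kcal/mol for the barrier in electronic energy above the separated molecules at ωB97M-V/def2-TZVP//B3LYP-D3(BJ)/def2-SVP in the gas phase lies 3.6 kcal/mol under the calculated value.

Now we walk through the kinds of energy for this one saddle point. Next on the board comes a 21.2 kcal/mol barrier in electronic energy with zero-point energy above the separated molecules at ωB97M-V/def2-TZVP//B3LYP-D3(BJ)/def2-SVP in the gas phase. Beside it we write a 20.5 kcal/mol barrier in enthalpy above the separated molecules at ωB97M-V/def2-TZVP//B3LYP-D3(BJ)/def2-SVP in the gas phase. The free energy of activation is the free energy of the transition state minus that of the separated molecules, the quantity that sets the rate of the step. Our first entry for it is a 34.0 kcal/mol barrier in free energy (harmonic, 1 atm) above the separated molecules at ωB97M-V/def2-TZVP//B3LYP-D3(BJ)/def2-SVP in the gas phase. A different treatment of the low modes gives a 34.3 kcal/mol barrier in free energy (low modes after Grimme, 1 atm) above the separated molecules at ωB97M-V/def2-TZVP//B3LYP-D3(BJ)/def2-SVP in the gas phase. A change of standard state brings us to a 32.1 kcal/mol barrier in free energy (harmonic, 1 M) above the separated molecules at ωB97M-V/def2-TZVP//B3LYP-D3(BJ)/def2-SVP in the gas phase. With both changes in place we write a 32.4 kcal/mol barrier in free energy (low modes after Grimme, 1 M) above the separated molecules at ωB97M-V/def2-TZVP//B3LYP-D3(BJ)/def2-SVP in the gas phase.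

Now we keep the structures and change the method. On the geometries optimised at B3LYP-D3(BJ)/def2-SVP, the saddle point's and those of the minima on both sides, the barrier in electronic energy above the separated molecules in the gas phase comes to 8.6 kcal/mol at B3LYP-D3(BJ)/def2-SVP, 8.3 kcal/mol at PBE0-D3(BJ)/def2-SVP, 15.6 kcal/mol at PBE0-D3(BJ)/def2-TZVP, 15.6 kcal/mol at ωB97X-D/6-311+G(d,p) and 19.6 kcal/mol at ωB97M-V/def2-TZVP. We can also write each entry as a shift. In electronic energy in the gas phase, the change from B3LYP-D3(BJ)/def2-SVP to PBE0-D3(BJ)/def2-SVP//B3LYP-D3(BJ)/def2-SVP moves the barrier, counted from the separated molecules, by 0.3 kcal/mol, which counts as about the same. Then, in electronic energy in the gas phase, the change from B3LYP-D3(BJ)/def2-SVP to PBE0-D3(BJ)/def2-TZVP//B3LYP-D3(BJ)/def2-SVP raises the barrier, counted from the separated molecules, by 7.0 kcal/mol. And in electronic energy in the gas phase, the change from B3LYP-D3(BJ)/def2-SVP to ωB97X-D/6-311+G(d,p)//B3LYP-D3(BJ)/def2-SVP raises the barrier, counted from the separated molecules, by 7.0 kcal/mol.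

The continuum media go on the board at the end of this list. Acetonitrile comes up here: going from the gas phase to a conductor-like polarizable continuum model of acetonitrile at B3LYP-D3(BJ)/def2-SVP, in electronic energy, raises the barrier, counted from the separated molecules, by 2.2 kcal/mol. Its second model gives a separate entry: going from the gas phase to the SMD (solvation model based on density) continuum model of acetonitrile at B3LYP-D3(BJ)/def2-SVP, in electronic energy, raises the barrier, counted from the separated molecules, by 1.3 kcal/mol. Toluene comes next: going from the gas phase to a conductor-like polarizable continuum model of toluene at B3LYP-D3(BJ)/def2-SVP, in electronic energy, raises the barrier, counted from the separated molecules, by 1.2 kcal/mol. Our final solvent entry is this: going from the gas phase to the SMD (solvation model based on density) continuum model of toluene at B3LYP-D3(BJ)/def2-SVP, in electronic energy, moves the barrier, counted from the separated molecules, by 0.9 kcal/mol, which counts as about the same.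

Where does the step lead? The path has a reaction energy in electronic energy between the minima at the two ends of the path at B3LYP-D3(BJ)/def2-SVP in the gas phase that comes to -36.7 kcal/mol. It also has a reaction energy in electronic energy between the minima at the two ends of the path at ωB97M-V/def2-TZVP//B3LYP-D3(BJ)/def2-SVP in the gas phase that comes to -32.3 kcal/mol. The step has a reaction energy in electronic energy between the separate, relaxed molecules of the two sides at ωB97M-V/def2-TZVP//B3LYP-D3(BJ)/def2-SVP in the gas phase that comes to -38.2 kcal/mol. The blind forecast of -32.0 kcal/mol for the reaction energy in electronic energy between the separate, relaxed molecules of the two sides at ωB97M-V/def2-TZVP//B3LYP-D3(BJ)/def2-SVP in the gas phase lies 6.2 kcal/mol over the calculated value.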